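`C/[CH:6]=[CH:4]\[C@@H:7](N)[OH:8]`

The ring in which the bonds change at the saddle point has four atoms, C6, C4, C7 and O8, and the reaction as drawn is `C/[CH:6]=[CH:4]\[C@@H:7](N)[OH:8]>>C[C@@H:6]([OH:8])/[CH:4]=[CH:7]/N`. On the left, C7 holds the amino group, the hydroxyl oxygen O8 and C4. C4 is joined by a double bond to C6, and C6 carries the methyl group. On the right, O8 stands on C6, the amino group stays on C7, and the double bond lies between C4 and C7. So a hydroxyl group has changed carbons, from one end of a three-carbon chain to the other. The C6-O8 bond forms and the C7-O8 bond breaks in the same step. C4-C6 drops to a single bond and C7-C4 rises to a double bond.

What I want from a calculation is plain. How high is the saddle point above the starting minimum? What is the energy difference between the two ends of the path? And when the same structures go to other levels, how far does each number differ?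

The saddle point and the minima on both sides were optimised at B3LYP-D3(BJ)/def2-SVP. Every other level here is a single point on those geometries. What follows is electronic energy at B3LYP-D3(BJ)/def2-SVP in the gas phase wherever nothing else is named, with each barrier counted from the minimum at the reactant end of the path. The passage of the oxygen from C7 to C6 meets a 56.9 kcal/mol barrier in electronic energy above the minimum at the reactant end of the path at B3LYP-D3(BJ)/def2-SVP in the gas phase. Between the two ends the calculation finds a reaction energy in electronic energy between the minima at the two ends of the path at B3LYP-D3(BJ)/def2-SVP in the gas phase that comes to -2.3 kcal/mol.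

The first of the other levels keeps the same basis set and leaves the dispersion term out. On those geometries it gives a 57.7 kcal/mol barrier in electronic energy above the minimum at the reactant end of the path at B3LYP/def2-SVP//B3LYP-D3(BJ)/def2-SVP in the gas phase. For the two ends it gives a reaction energy in electronic energy between the minima at the two ends of the path at B3LYP/def2-SVP//B3LYP-D3(BJ)/def2-SVP in the gas phase that comes to -2.5 kcal/mol. At B3LYP-D3(BJ)/def2-SVP, in electronic energy, the D3(BJ) dispersion term moves the barrier, counted from the minimum at the reactant end of the path, by 0.8 kcal/mol, which counts as about the same.

Next comes another level. On those geometries it gives a 60.5 kcal/mol barrier in electronic energy above the minimum at the reactant end of the path at M06-2X/def2-TZVP//B3LYP-D3(BJ)/def2-SVP in the gas phase. For the two ends it gives a reaction energy in electronic energy between the minima at the two ends of the path at M06-2X/def2-TZVP//B3LYP-D3(BJ)/def2-SVP in the gas phase that comes to -2.5 kcal/mol. Going from B3LYP-D3(BJ)/def2-SVP to M06-2X/def2-TZVP//B3LYP-D3(BJ)/def2-SVP, in electronic energy in the gas phase, raises the barrier, counted from the minimum at the reactant end of the path, by 3.6 kcal/mol.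

One level remains. On the same geometries it gives a 56.8 kcal/mol barrier in electronic energy above the minimum at the reactant end of the path at ωB97M-V/def2-TZVP//B3LYP-D3(BJ)/def2-SVP in the gas phase. For the two ends it gives a reaction energy in electronic energy between the minima at the two ends of the path at ωB97M-V/def2-TZVP//B3LYP-D3(BJ)/def2-SVP in the gas phase that comes to -1.8 kcal/mol. Going from B3LYP-D3(BJ)/def2-SVP to ωB97M-V/def2-TZVP//B3LYP-D3(BJ)/def2-SVP, in electronic energy in the gas phase, moves the barrier, counted from the minimum at the reactant end of the path, by 0.1 kcal/mol, which counts as about the same.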